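I start where the forecaster started, with the drawing: `Br/[CH:1]=[CH:9]/[CH:5]=[CH2:6].c1cc(C[CH:3]=[O:2])ccn1>>Br[C@@H:1]1[CH:9]=[CH:5][CH2:6][C@@H:3](Cc2ccncc2)[O:2]1`. The forecaster judged the aldehyde a weak two-atom component on sight. As drawn, from left to right, this step is a hetero-Diels-Alder reaction of a diene with a heterodienophile. Partner A is `[CH2:6]=[CH:5]/[CH:9]=[CH:1]/Br`, which bears C1, C5, C6 and C9, and partner B is `[O:2]=[CH:3]Cc1ccncc1`, which bears O2 and C3.

I read the atoms off before anything else. C1 carries the bromine, and C6 is the bare methylene end of the diene. C3 is the carbonyl carbon and O2 is its oxygen. The pyridylmethyl group hangs on C3. Two bonds must form: C6-C3 and C1-O2. They close a six-membered ring that holds O2, C1, C9, C5, C6 and C3. C5-C9 rises to a double bond. C6-C5 drops to a single bond. C9-C1 drops to a single bond. C3-O2 drops to a single bond. The path I am following is the exo one. That is all the drawing gives me, so I go back to the forecaster's line of thought.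

The forecaster reasoned that the carbonyl would be neither strongly polarized by a withdrawing group nor activated by an acid. The forecaster argued that the bromine would pull electron density inductively and would leave C1 the less nucleophilic end. The forecaster expected the oxygen to be a poor electrophile toward C1. The forecaster reasoned that the bare end C6 should reach for the electrophilic carbon C3 ahead of O2 reaching C1. C6-C3 should therefore be the bond further on at the saddle point, and C1-O2 should trail it. The forecaster guessed a length for each of the two, with C1-O2 the longer. The forecaster reasoned that an unfavourable pairing with no catalyst would pay for it in the free-energy barrier. The forecaster concluded that the saddle point would be central, since the energy change of the step should be mild and the bonds should be partway formed.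

Now I turn to the calculation, one item at a time. Is there a real saddle point to talk about? The optimised structure has a single imaginary frequency of 577i cm-1. I accept it and go to the geometry.

I start with the carbon-carbon bond, the one between the methylene end and the carbonyl carbon. The calculation finds a C6-C3 distance of 2.00 Å at the transition state. The forecast of 2.05 Å for C6-C3 is 0.05 Å longer than the calculated value and counts as a hit. For scale I note a C6-C3 distance of 1.53 Å at the product end of the path. I commit to those figures and move on.

Next comes the oxygen side of the ring. The same structure has a C1-O2 distance of 2.08 Å at the transition state. The forecast of 2.30 Å for C1-O2 is 0.22 Å longer than the calculated value. Its finished form stands at a C1-O2 distance of 1.36 Å at the product end of the path.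

The lengths are done, and I want a second measure. Charges are IAO charges and bond orders are Wiberg bond orders in the IAO basis, at B3LYP-D3(BJ)/def2-SVP. The two new bonds show C6-C3 with a bond order of 0.50 at the transition state and C1-O2 with a bond order of 0.32. How far has each come? C6-C3 has covered 50% of the way to its product bond order. C1-O2 has covered 30% of the way to its product bond order. On average the two forming bonds stand at 40% of their change in bond order. The blind forecast that the transition state would be central holds: the saddle point is central.

I stay at this point of the path and compare the two new bonds. At the transition state, C6-C3 is further along than C1-O2. I also write down a synchronicity of 0.74 at the transition state. What does the motion across the saddle point look like? C6-C3 makes up 74% of the stretching of the two forming bonds in the imaginary mode, and C1-O2 makes up 26% of the stretching of the two forming bonds in the imaginary mode.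

The old skeleton comes next. The diene chain shows C5-C9 with a bond order of 1.43 at the transition state, C6-C5 with a bond order of 1.39 and C9-C1 with a bond order of 1.44. The carbonyl bond stands at C3-O2 with a bond order of 1.43.

Does charge pass between the two molecules? Partner A has given up 0.22 e of charge at the transition state, and partner B has taken up 0.22 e of charge at the transition state. I check this atom by atom, each atom at both points of the path. At the bromine-bearing carbon I set side by side -0.20 e on C1 at the reactant end of the path and -0.06 e on C1 at the transition state. At the carbonyl oxygen I set side by side -0.38 e on O2 at the reactant end of the path and -0.46 e on O2 at the transition state.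

Only the energies remain, and I take them now. Energies are given in free energy (harmonic, 1 atm) at ωB97M-V/def2-TZVP//B3LYP-D3(BJ)/def2-SVP in the gas phase and a barrier is counted from the separated molecules, unless something else is named. Across the whole step I write down a reaction energy that comes to -15.1 kcal/mol between the separate, relaxed molecules of the two sides, in free energy (harmonic, 1 atm) at ωB97M-V/def2-TZVP//B3LYP-D3(BJ)/def2-SVP in the gas phase. Then I come to the climb itself. The calculation gives a 39.4 kcal/mol barrier above the separated molecules, in free energy (harmonic, 1 atm) at ωB97M-V/def2-TZVP//B3LYP-D3(BJ)/def2-SVP in the gas phase. The blind forecast of 34.0 kcal/mol for the barrier in free energy (harmonic, 1 atm) above the separated molecules at ωB97M-V/def2-TZVP//B3LYP-D3(BJ)/def2-SVP in the gas phase lies 5.4 kcal/mol under the calculated value.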